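`C[C:4]1=[CH:11][CH2:10][CH:7]=[C:8](c2ccccc2Cl)[CH2:9]1`

A: Start with the ring as drawn. C9 stands between C4, which carries the methyl group, and C8, which carries the chlorophenyl group with its ortho chlorine. C10 stands between C7 and C11, and each of those carries one hydrogen. H9 sits on C9 and H10 sits on C10.

B: Write the step out.

A: `C[C:4]1=[CH:11][CH2:10][CH:7]=[C:8](c2ccccc2Cl)[CH2:9]1>>C[c:4]1[cH:11][cH:10][cH:7][c:8](-c2ccccc2Cl)[cH:9]1.[H][H]`

The step drawn here, read from left to right, is a loss of dihydrogen from a cyclohexa-1,4-diene to an arene.

B: Which bonds does that demand?

A: H10-H9 forms; H10-C10 and C9-H9 break.

B: How will we judge their progress?

A: By bond order is meant the Wiberg bond order in the IAO basis.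

B: Now from the structures alone. What did the forecaster make of the barrier?

A: The forecaster reasoned that both carbon-hydrogen bonds must be stretched well before the new bond and the forming arene ring pay back. It judged that the methyl and chlorophenyl groups should change the barrier marginally, since they sit on double-bond carbons and not on reacting atoms. The forecaster reasoned that the chlorine should twist the aryl ring and leave it conjugating weakly.

B: And the two carbon-hydrogen bonds, would they go in unison?

A: The forecaster reasoned that an unsymmetrical ring need not break them in unison. It expected H9 on C9 to loosen more readily, so C9-H9 should change before H10-C10.

B: The saddle and the overall shape?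

A: The forecaster judged that the partial bonds should be of comparable degree at the saddle, so the transition state should be central. It expected a single stage with no intermediate shoulder.

B: Then to the calculation. Which energies do we use?

A: Throughout, energies are given in electronic energy at B3LYP-D3(BJ)/def2-SVP in the gas phase, unless something else is named, and a barrier is counted from the minimum at the reactant end of the path.

B: Where does the transition state lie?

A: The transition state lies at 36% of the stretch of the path in which the bonds change. The blind forecast that the transition state would be central holds: judged by how far the bond changes have come, the transition state is central.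

B: What do the reacting bonds look like there?

A: Take H10-H9, H10-C10 and C9-H9: at 36% of the stretch of the path in which the bonds change the electronic energy at B3LYP-D3(BJ)/def2-SVP in the gas phase is 45.5 kcal/mol above the minimum at the reactant end of the path, with H10-H9 at 1.03 Å (bond order 0.43), H10-C10 at 1.51 Å (0.45), C9-H9 at 1.50 Å (0.46).

B: How high is that pass?

A: The calculation gives a 45.5 kcal/mol barrier in electronic energy above the minimum at the reactant end of the path at B3LYP-D3(BJ)/def2-SVP in the gas phase. Beside it stands a 49.8 kcal/mol barrier in electronic energy above the minimum at the reactant end of the path at ωB97M-V/def2-TZVP//B3LYP-D3(BJ)/def2-SVP in the gas phase. On the height, the blind forecast of 42.0 kcal/mol for the barrier in electronic energy above the minimum at the reactant end of the path at B3LYP-D3(BJ)/def2-SVP in the gas phase was 3.5 kcal/mol too low.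

B: Do H10-C10 and C9-H9 change together or one after the other?

A: The blind forecast that C9-H9 would change before H10-C10 along the path does not hold: along the path H10-C10 and C9-H9 change together. At the transition state, H10-C10 and C9-H9 are about equally far along. By position, H10-C10 is half changed at 35% of the stretch of the path in which the bonds change, and C9-H9 is half changed at 35% of that stretch.

B: How many stages does the path have?

A: The blind forecast that the path would run in one stage holds: the path has a single stage.

B: And near the close of the stretch, where do H10-H9 and the two breaking bonds stand?

A: Take H10-H9 once more: at 95% of the stretch of the path in which the bonds change the electronic energy at B3LYP-D3(BJ)/def2-SVP in the gas phase is 22.4 kcal/mol above the minimum at the reactant end of the path, with H10-H9 at 0.77 Å (bond order 0.93), H10-C10 at 2.12 Å (0.05), C9-H9 at 2.09 Å (0.05). The point at 95% of that stretch is not the path's end: its energy stands 23.7 kcal/mol above the minimum at the product end of the path. The calculation puts the step at a -1.3 kcal/mol reaction energy in electronic energy between the minima at the two ends of the path at B3LYP-D3(BJ)/def2-SVP in the gas phase.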